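I start with the bonds in `CS[c:9]1o[cH:8][cH:1][cH:4]1.N#Cc1cccc([CH:3]=[O:2])c1>>CS[C@@:9]12O[C@@H:8]([CH:1]=[CH:4]1)[O:2][C@H:3]2c1cccc(C#N)c1`. C9-C3 forms. C8-O2 forms. Those are the two new bonds, and I fix where they go. C3 is the aldehyde carbon and O2 is its oxygen. C9 carries the methylthio group and stands next to the oxygen of the five-membered ring. C8 stands on the other side of that ring oxygen. The benzene ring with its cyano group hangs on C3 and stays as drawn.

Now the bonds that remain and change. C3-O2 drops to a single bond. C9-C4 drops to a single bond. C1-C8 drops to a single bond. C4-C1 rises to a double bond. In the product, C9 and C8 are joined three ways: through the old ring oxygen, through C4 and C1, and through C3 and O2.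

As drawn, from left to right, this step is a hetero-Diels-Alder reaction of a diene with a heterodienophile.

This step needs a saddle point. The calculation located it, and the minima on both sides, at B3LYP-D3(BJ)/def2-SVP in the gas phase. At that saddle point the reacting atoms C9, C3, O2, C8, C1 and C4 form a ring, and the shape is endo. Every other level here is a single point on those same structures.

Three things are open. What does each other level do to the barrier? How high is the barrier at each level? What is the reaction energy at each?

Unless the sentence names something else, read every energy as electronic energy at B3LYP-D3(BJ)/def2-SVP in the gas phase and every barrier as measured from the separated molecules.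

I take the shifts one at a time. With B3LYP-D3(BJ)/def2-SVP as the reference, B3LYP/def2-SVP//B3LYP-D3(BJ)/def2-SVP gives a barrier, counted from the separated molecules, that is 10.5 kcal/mol higher, in electronic energy in the gas phase. I move on to the remaining level. With B3LYP-D3(BJ)/def2-SVP as the reference, ωB97X-D/6-311+G(d,p)//B3LYP-D3(BJ)/def2-SVP gives a barrier, counted from the separated molecules, that is 2.9 kcal/mol higher, in electronic energy in the gas phase.

Now I want the barriers themselves, with the reference in front and the other two in that same order. Keeping the structures of the saddle point and of the minima on both sides as B3LYP-D3(BJ)/def2-SVP gave them, the barrier in electronic energy above the separated molecules in the gas phase is 21.4 kcal/mol at B3LYP-D3(BJ)/def2-SVP, 31.9 kcal/mol at B3LYP/def2-SVP and 24.3 kcal/mol at ωB97X-D/6-311+G(d,p).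

The reaction energy is the last open question, and I keep the same order of levels. For the reference I write down a 6.5 kcal/mol reaction energy between the separate, relaxed molecules of the two sides, in electronic energy at B3LYP-D3(BJ)/def2-SVP in the gas phase. Next I write down a 16.7 kcal/mol reaction energy between the separate, relaxed molecules of the two sides, in electronic energy at B3LYP/def2-SVP//B3LYP-D3(BJ)/def2-SVP in the gas phase. Then comes a 4.4 kcal/mol reaction energy between the separate, relaxed molecules of the two sides, in electronic energy at ωB97X-D/6-311+G(d,p)//B3LYP-D3(BJ)/def2-SVP in the gas phase.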